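`CC(=O)[C:9]#[N+:7][S-:5].C[C:4](c1c(F)c(F)c(F)c(F)c1F)=[O:2]`

Two bonds have to be made, C9-C4 and S5-O2, and none has to be broken outright: `CC(=O)[C:9]#[N+:7][S-:5].C[C:4](c1c(F)c(F)c(F)c(F)c1F)=[O:2]>>CC(=O)[C:9]1=[N:7][S:5][O:2][C@@:4]1(C)c1c(F)c(F)c(F)c(F)c1F`. As drawn, from left to right, this step is a 1,3-dipolar cycloaddition of a nitrile sulfide to a carbonyl group. This way round is one of two ways in which these two partners could add; calculation alone does not settle which way such partners take in an experiment.

The first molecule, `CC(=O)[C:9]#[N+:7][S-:5]`, is the nitrile sulfide, an open chain of three atoms, C9, N7 and S5. C9 and N7 are joined by a triple bond, N7 carries a formal plus charge, and S5, at the end of the chain, carries a formal minus charge. C9, at the other end, bears an acetyl group.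

The second molecule, `C[C:4](c1c(F)c(F)c(F)c(F)c1F)=[O:2]`, is a ketone. Its carbonyl carbon C4 is double-bonded to O2 and bears a methyl group and a benzene ring with fluorine on all five free positions.

Each end of the three-atom chain meets one end of the carbonyl group: C9 goes to the carbon, C4, and S5 goes to the oxygen, O2. C9-N7 drops to a double bond, and C4-O2 drops to a single bond.

The formal charges on N7 and S5 are gone in the product, `CC(=O)[C:9]1=[N:7][S:5][O:2][C@@:4]1(C)c1c(F)c(F)c(F)c(F)c1F`. Its new ring has five atoms, C9, N7, S5, O2 and C4, with sulfur and oxygen bonded to each other. C4 is now a saturated ring carbon bearing O2, C9, the methyl group and the fluorinated ring, and it is drawn as a stereocentre with one fixed configuration.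

One level throughout, B3LYP-D3(BJ)/def2-SVP, geometries and harmonic frequencies included; 298.15 K, ideal gases at 1 atm each; in this class two molecules meet at the saddle point; each barrier is taken from the separated molecules. A Gibbs free energy of activation adds to the electronic barrier the changes in zero-point energy, thermal enthalpy and, times minus the temperature, entropy. In electronic energy the barrier is 11.8 kcal/mol, in free energy 27.3 kcal/mol: this step's correction comes to +15.5 kcal/mol. The entropy term alone comes to +15.2 kcal/mol: at the saddle point two molecules move as one unit, and free motion has turned into vibration. Counted over 52 of the class's steps, the correction has a median of +13.8 kcal/mol; the middle four fifths reach from +12.3 kcal/mol to +15.1 kcal/mol; the step told here lies over that range. With 13.8 kcal/mol added, the electronic barrier met the barrier in free energy within 1.5 kcal/mol in at least four of five counted steps; the same serves for a further step of the class. This step's own sum, 25.6 kcal/mol, misses the computed 27.3 kcal/mol by 1.7 kcal/mol: outside the margin.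

How often such an estimate holds was counted on some computed cases of the class; for further cases it may hold less often.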